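What do the drawn structures show? The reactant `N[CH:5]1[NH:8][CH:1]=[CH:3]1` is a four-membered ring made of C5, N8, C1 and C3. C5 is the saturated carbon and carries an amino group outside the ring. N8 bears a hydrogen and is bonded to both C5 and C1. C1 and C3 share the ring's double bond.

Which bonds have to change? The product `[H]/[N:8]=[CH:1]\[CH:3]=[CH:5]\N` is an open chain. C5-N8 breaks, and it is the only bond that does. C1-N8 rises to a double bond, C1-C3 drops to a single bond, and C5-C3 rises to a double bond. The amino group now sits at one end of the chain and the imine nitrogen N8 at the other.

What would one expect from the structures alone? The forecaster reasoned that opening the small ring should put the product well below the reactant, so that the saddle point should come early with a stretched but not very long breaking bond. It reasoned that a carbon-nitrogen single bond should be somewhat weaker than a carbon-carbon one, and that the lone pair on the ring nitrogen should loosen it further. The forecaster argued above all that the amino group on C5 should stabilise positive character building at that carbon, so that the barrier should be moderate.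

The saddle point and the energies are the RGD1 data set's: electronic energies at B3LYP-D3/TZVP in the gas phase, each side as the set optimised it. The set assigned the saddle point to this reaction with a trained classifier and reports no path followed from it at a DFT level. Bond orders (Wiberg, IAO basis) and IAO charges are ours, at B3LYP-D3(BJ)/def2-SVP on the set's geometries. The set lists the step the other way round, so the barrier at the set's level is counted from the set's energies of the saddle point and of the side told here as the reactant.

How long is the breaking bond at the saddle point? The optimised structure has a C5-N8 distance of 1.99 Å at the transition state. On this distance: the forecast of 2.05 Å for C5-N8 is 0.06 Å longer than the calculated value and counts as a hit.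

How far has the bond come? Its strength there is expressed by a bond order of 0.52 for C5-N8, and C5-N8 has made 47% of its change in bond order. The other three ring bonds show a bond order of 1.38 for C1-N8, a bond order of 1.58 for C1-C3 and a bond order of 1.13 for C5-C3. As to where the saddle point stands between the two sides, this is a central transition state.

How high is the climb? The calculation finds a 9.5 kcal/mol barrier above the reactant. The blind forecast of 23.0 kcal/mol for the barrier lies 13.5 kcal/mol over the calculated value.

How do the two sides compare? The ring opening comes with a reaction energy of -28.3 kcal/mol. Closing the ring again faces a reverse barrier of 37.8 kcal/mol above the product.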